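In `C[C:7](/[CH:5]=[CH:6]/C1OCCO1)=[N+:3]=[N-:4]>>C[C:7]1=[CH:5][C@@H:6](C2OCCO2)[N:4]=[N:3]1`, which bonds between the labelled atoms have to be made, and which have to be broken?

As drawn, from left to right, this step is a 1,5-electrocyclisation of a vinyldiazo compound to a 3H-pyrazole.

What stands on each side? The left side is a single molecule, and its diazo unit carries two formal charges: positive on N3, negative on the terminal N4. The right side is again a single molecule, with no formal charges, and it holds a new ring of five atoms.

Which bond is new? C6-N4 forms, and it joins the terminal nitrogen to the terminal carbon of the vinyl unit. It is the one new bond between two atoms in the drawing.

Which bonds are gone? No pair of atoms bonded on the left is parted on the right. What changes instead is the drawn order of two carbon-carbon bonds and a carbon-nitrogen bond: C6-C5 drops to a single bond, C5-C7 rises to a double bond, and C7-N3 drops to a single bond.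

What sits at the atoms of these bonds? C7 bears a methyl group, and C5 bears one hydrogen. C6 bears one hydrogen and a dioxolane ring, attached through the ring carbon between its two oxygens. In the product as drawn, C6 is a stereocentre.

A single level serves throughout, B3LYP-D3(BJ)/def2-SVP in the gas phase, for geometries and harmonic frequencies too; in this class one molecule becomes another; each reaction energy is the difference between the reactant and the product, each at its lowest located minimum: what the product side has, less what the reactant side has; ideal gases, 1 atm for each species, 298.15 K: so the free energies are defined; the entropy term is the step's change of entropy times minus the temperature, and entropy that is lost gives that term a plus sign. This step has an electronic reaction energy of -7.9 kcal/mol; in free energy it stands at -5.5 kcal/mol: a correction of +2.4 kcal/mol. By itself the entropy term is +2.0 kcal/mol: no molecule is gained or lost, so almost none of the free motion becomes vibration, or vibration free motion; zero-point energy and thermal enthalpy make up the other +0.4 kcal/mol of the correction. Over 17,607 computed steps of every class in which one molecule becomes another (up to 26 non-hydrogen atoms), +0.1 kcal/mol is the median correction, and from -1.6 kcal/mol to +3.1 kcal/mol lie four in five; where no class is known, the rule by the count of molecules adds nothing to the electronic reaction energy; keep a margin of 3.0 kcal/mol. +1.8 kcal/mol is the median correction of 99 counted steps of this one class; four in five of them lie from +1.0 kcal/mol to +2.4 kcal/mol; this step lies at the upper end of that range. The class's own rule puts the reaction energy in free energy of a further step of the class at its electronic reaction energy plus 1.8 kcal/mol, margin 0.8 kcal/mol, and at least four in five of the counted corrections lie that near the median; a margin here is on the correction alone, not on the reaction energy's own accuracy. This step by the count of molecules: -7.9 kcal/mol unchanged, against -5.5 kcal/mol from the calculation, a gap of 2.4 kcal/mol, inside the count's margin of 3.0 kcal/mol. By the class's rule the estimate is -7.9 kcal/mol plus 1.8 kcal/mol, or -6.1 kcal/mol: a gap of 0.6 kcal/mol to the computed -5.5 kcal/mol, inside that rule's margin of 0.8 kcal/mol; here the class's rule comes nearer. For steps of this kind the more reliable ωB97M-V/def2-TZVP puts the electronic reaction energy about 7 kcal/mol lower than B3LYP-D3(BJ)/def2-SVP does, which would make it about -15 kcal/mol for this step.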